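`C[C@H:1]1[O:2][C:7](=O)[CH2:3][CH:8]=[C:9]1c1ccoc1`

The reactant is a six-membered ring with one oxygen in it, and the groups on its reacting atoms can be read directly from the drawing. C1 is a stereocentre that carries a methyl group and a hydrogen, and it is bonded to the ring oxygen O2. C7, the other neighbour of O2, is a carbonyl carbon. C3 is a methylene group between C7 and the alkene carbon C8. C9, the second alkene carbon, carries a furan ring and closes the ring through its bond to C1.

The reaction as drawn is `C[C@H:1]1[O:2][C:7](=O)[CH2:3][CH:8]=[C:9]1c1ccoc1>>C/[CH:1]=[C:9](\c1ccoc1)[CH:8]=[CH2:3].O=[C:7]=[O:2]`.

As drawn, from left to right, this step is a retro-hetero-Diels-Alder loss of carbon dioxide from a 3,6-dihydro-2-pyranone to a diene.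

Setting the two sides against each other shows what has to happen. Two bonds of the ring break: C3-C7 and C1-O2. The atoms C7 and O2 leave with the carbonyl oxygen as carbon dioxide, so O2-C7 rises to a double bond. In the carbon chain left behind, C3-C8 rises to a double bond, C9-C1 rises to a double bond, and C8-C9 drops to a single bond. Every atom of the ring takes part in a changing bond, while the furan ring and the methyl group stay attached throughout. On the product side C3 is a terminal methylene group, C9 keeps the furan ring, and C1 keeps the methyl group.

The bond orders are of Wiberg's kind, in the IAO basis. Several questions stand open. Where along the path does the transition state lie? How high is it? Do C3-C7 and C1-O2 break together, or one after the other? And how do the two ends of the path compare in energy?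

What follows is electronic energy at B3LYP-D3(BJ)/def2-SVP in the gas phase wherever nothing else is named, with each barrier counted from the minimum at the reactant end of the path. The two ring bonds that must break are the ones to follow along the path.

2% into the stretch of the path in which the bonds change, the electronic energy at B3LYP-D3(BJ)/def2-SVP in the gas phase stands at 14.2 kcal/mol above the minimum at the reactant end of the path; C3-C7 is 1.53 Å long (bond order 0.94), C1-O2 is 1.60 Å long (0.83).

The next place to look at is the saddle point, with the same two ring bonds in view.

54% into that stretch the energy stands at 38.4 kcal/mol; C3-C7 is 1.76 Å long (bond order 0.62), C1-O2 is 2.21 Å long (0.25). Judged by how far the bond changes have come, the transition state is central.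

The climb to this saddle point comes out as a 38.4 kcal/mol barrier in electronic energy above the minimum at the reactant end of the path at B3LYP-D3(BJ)/def2-SVP in the gas phase. Beside it stands a 43.6 kcal/mol barrier in electronic energy above the minimum at the reactant end of the path at ωB97M-V/def2-TZVP//B3LYP-D3(BJ)/def2-SVP in the gas phase.

Now the sequence of the two ruptures, which the saddle point alone leaves open. Along the path C3-C7 lags behind C1-O2. In terms of progress, C1-O2 reaches half of its change at 40% of the stretch of the path in which the bonds change, and C3-C7 reaches half of its change at 62% of that stretch. How many stages does the path have? The path has a single stage.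

The final place to inspect lies in the closing part of the stretch, and the ring bonds are again what there is to look at.

98% into the stretch of the path in which the bonds change, the electronic energy at B3LYP-D3(BJ)/def2-SVP in the gas phase stands at 20.4 kcal/mol above the minimum at the reactant end of the path; C3-C7 is 2.38 Å long (bond order 0.08), C1-O2 is 2.47 Å long (0.02).

At 98% of that stretch the path is not yet at its end: the energy there lies 18.0 kcal/mol above the minimum at the product end of the path. The step has a reaction energy in electronic energy between the minima at the two ends of the path at B3LYP-D3(BJ)/def2-SVP in the gas phase that comes to 2.4 kcal/mol.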